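I read the drawing: `C/[CH:6]=[CH:3]/[CH:1]=[CH2:9].CC[C:2]#[C:5]C(C)=O>>CC[C:2]1=[C:5](C(C)=O)[C@H:6](C)[CH:3]=[CH:1][CH2:9]1`. C6 carries a methyl group. C9 is a bare methylene end. C1 and C3 are the inner diene carbons, and each bears one hydrogen. On the alkyne, C5 carries an acetyl group and C2 carries an ethyl group. The product joins C9 to C2 and C6 to C5, so two bonds form, C9-C2 and C6-C5. I commit to that. The new ring holds six atoms: C1, C2, C3, C5, C6 and C9. The bond C1-C3 rises to a double bond. C9-C1 drops to a single bond, and so does C3-C6. The triple bond C2-C5 ends as a double bond in the ring. C6 ends as a stereocentre, and the ethyl and acetyl groups end on neighbouring ring carbons.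

The step drawn here, read from left to right, is a Diels-Alder reaction with an alkyne as the dienophile. Turning an acyl group about its bond to the alkyne carbon can give more than one saddle point, and only one of them is given here, so its barrier is not shown to be the lowest; in a check of twelve reactions of ester and ketone alkynes (b3lyp-d3bj with def2-svp, three starts each, one group turned) two or three were found, the next about as high as the lowest on ten.

Now the blind forecast from the structures. The forecaster reasoned that an alkyne would be a poorer dienophile than a comparably activated alkene, since the transition state would have to bend a linear unit. The barrier should then lie slightly above that of an activated alkene case. The forecaster judged that the methyl on C6 and the ethyl on C2 would slow the step only modestly. On the reaction energy, the forecaster argued that two pi bonds would be traded for two sigma bonds. It reasoned that an alkyne pi bond would be weaker than an alkene pi bond. The forecaster expected the new double bond to gain conjugation with the ketone. It thought the lost diene conjugation would be partly compensated. A strongly downhill step was what the forecaster expected.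

How high is the climb? Before I place any energy, I fix the count: unless something else is named, barriers are counted from the separated molecules and given in electronic energy, in the gas phase, at ωB97M-V/def2-TZVP//B3LYP-D3(BJ)/def2-SVP. The calculation gives a 19.4 kcal/mol barrier in electronic energy above the separated molecules at ωB97M-V/def2-TZVP//B3LYP-D3(BJ)/def2-SVP in the gas phase. On the height of this climb, the blind forecast of 22.0 kcal/mol for the barrier in electronic energy above the separated molecules at ωB97M-V/def2-TZVP//B3LYP-D3(BJ)/def2-SVP in the gas phase was 2.6 kcal/mol too high.

That is one number for one saddle point, and I go through the kinds of energy in turn. Next I take a 20.9 kcal/mol barrier in electronic energy with zero-point energy above the separated molecules at ωB97M-V/def2-TZVP//B3LYP-D3(BJ)/def2-SVP in the gas phase. Enthalpy brings a 20.1 kcal/mol barrier in enthalpy above the separated molecules at ωB97M-V/def2-TZVP//B3LYP-D3(BJ)/def2-SVP in the gas phase. Free energy is the next kind, and here I write down a 34.9 kcal/mol barrier in free energy (harmonic, 1 atm) above the separated molecules at ωB97M-V/def2-TZVP//B3LYP-D3(BJ)/def2-SVP in the gas phase.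

The treatment of low modes after Grimme places each vibration's entropy between that of a harmonic oscillator and that of a free rotor, the softer the vibration the closer to the rotor, while zero-point energy and enthalpy stay harmonic. That treatment yields a 35.1 kcal/mol barrier in free energy (low modes after Grimme, 1 atm) above the separated molecules at ωB97M-V/def2-TZVP//B3LYP-D3(BJ)/def2-SVP in the gas phase. A change of standard state leaves me with a 33.0 kcal/mol barrier in free energy (harmonic, 1 M) above the separated molecules at ωB97M-V/def2-TZVP//B3LYP-D3(BJ)/def2-SVP in the gas phase. The Grimme treatment on that same standard state comes to a 33.2 kcal/mol barrier in free energy (low modes after Grimme, 1 M) above the separated molecules at ωB97M-V/def2-TZVP//B3LYP-D3(BJ)/def2-SVP in the gas phase.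

Now the zero. Where does the count begin? A second start gives me a 21.2 kcal/mol barrier in electronic energy above the complex of the two partners at ωB97M-V/def2-TZVP//B3LYP-D3(BJ)/def2-SVP in the gas phase. The same zero carries a 26.3 kcal/mol barrier in free energy (harmonic, 1 M) above the complex of the two partners at ωB97M-V/def2-TZVP//B3LYP-D3(BJ)/def2-SVP in the gas phase. Counted from the complex of the two partners the barrier in electronic energy at B3LYP-D3(BJ)/def2-SVP in the gas phase is 3.4 kcal/mol higher than counted from the separated molecules. The depth of the complex is no sharp number here: in a double-zeta basis close partners borrow each other's basis functions, and that lowers both the complex and the transition state by a few kcal/mol against the separated molecules.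

Where does the step lead? I find a -55.2 kcal/mol reaction energy in electronic energy between the minima at the two ends of the path at ωB97M-V/def2-TZVP//B3LYP-D3(BJ)/def2-SVP in the gas phase. I also have a -54.7 kcal/mol reaction energy in electronic energy between the minima at the two ends of the path at B3LYP-D3(BJ)/def2-SVP in the gas phase. I then take a -59.1 kcal/mol reaction energy in electronic energy between the separate, relaxed molecules of the two sides at ωB97M-V/def2-TZVP//B3LYP-D3(BJ)/def2-SVP in the gas phase. The blind forecast of -52.0 kcal/mol for the reaction energy in electronic energy between the separate, relaxed molecules of the two sides at ωB97M-V/def2-TZVP//B3LYP-D3(BJ)/def2-SVP in the gas phase was 7.1 kcal/mol too high.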